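The forecaster thought at once of a linear dipole closing on a ring double bond when it saw `[CH:5]#[N+:8][NH-:2].CC(C)C[C:7]1=[CH:9]CCC1>>CC(C)C[C@:7]12CCC[C@H:9]1[CH:5]=[N:8][NH:2]2`. The step drawn here, read from left to right, is a 1,3-dipolar cycloaddition of a nitrile imine to an alkene. Partner A is `[CH:5]#[N+:8][NH-:2]`, which bears N2, C5 and N8, and partner B is `CC(C)C[C:7]1=[CH:9]CCC1`, which bears C7 and C9.

I read the atoms before anything else. C5 carries one hydrogen and a triple bond to N8. N8 carries the formal positive charge and is joined to N2. N2 carries one hydrogen and the formal negative charge. So the two ends of partner A are C5 and N2. Partner B is a five-membered ring with one double bond, between C7 and C9. C7 carries the isobutyl group. C9 carries one hydrogen. Two bonds form: C5-C9 and N2-C7. A new five-membered ring closes through C5, N8, N2, C7 and C9, and it shares C7 and C9 with the old ring. In the product C9-C7 drops to a single bond, and C5-N8 drops from a triple to a double bond.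

Now the forecaster's reasoning, one step at a time. The forecaster reasoned that the open carbon C9 would let C5 come in close. It reasoned that the isobutyl group on C7 would keep N2 further off. The forecaster judged that the step would be strongly exothermic. It concluded that the saddle point should come early, with both new bonds still long. The forecaster reasoned that the barrier would be paid for by bringing two partners together and bending the linear dipole. It expected the substituted ring alkene to add to that cost.

Those are the expectations. I turn to the calculation. The path runs in one stage.

I take the saddle point and look at the new carbon-carbon contact. The optimised structure has C5-C9 measuring 2.27 Å at the transition state. The forecast of 2.20 Å for C5-C9 is 0.07 Å shorter than the calculated value and counts as a hit. Next is the carbon-nitrogen contact, and I treat it the same way. The saddle point has N2-C7 measuring 2.51 Å. The forecast of 2.50 Å for N2-C7 is 0.01 Å shorter than the calculated value and counts as a hit. I want a scale for these two lengths. For scale, I set beside them C5-C9 measuring 1.51 Å at the product end of the path and N2-C7 measuring 1.49 Å.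

Lengths alone leave me short of a measure of progress, so I go to the electrons. The bond orders are of Wiberg's kind, in the IAO basis and the charges are IAO charges, at B3LYP-D3(BJ)/def2-SVP. The saddle point carries C5-C9 with a bond order of 0.27 at the transition state and N2-C7 with a bond order of 0.18. I go on to the bonds already drawn in the partners, and I find C5-N8 with a bond order of 2.10, C9-C7 with a bond order of 1.60 and N8-N2 with a bond order of 1.47. Now I turn the orders of the new bonds into shares of their change. C5-C9 has made 27% of its change in bond order. N2-C7 has made 19% of its change in bond order. On average the two forming bonds stand at 23% of their change in bond order. I add a synchronicity of 0.84 at the transition state. Where on the path does that put the saddle point? The blind forecast that the transition state would be early holds: the saddle point is early.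

I check the two ends of partner A as well. For the carbon end I find -0.21 e on C5 at the reactant end of the path and -0.15 e on C5 at the transition state. For the nitrogen end I find -0.41 e on N2 at the reactant end of the path and -0.39 e on N2 at the transition state.

Now I need energies, and the convention comes with them. The setting, unless another is named: free energy (low modes after Grimme, 1 M), ωB97M-V/def2-TZVP//B3LYP-D3(BJ)/def2-SVP, the gas phase, with a barrier measured from the complex of the two partners. I begin with what the partners pay to reach the shape of the saddle point. The electronic distortion energy of partner B at B3LYP-D3(BJ)/def2-SVP in the gas phase, 4.6 kcal/mol, is smaller than that of partner A, 12.1 kcal/mol. Against that stands an electronic interaction energy of -11.9 kcal/mol between the two distorted partners at the transition state at B3LYP-D3(BJ)/def2-SVP in the gas phase. I write down the energy of the whole step too: a -54.2 kcal/mol reaction energy between the minima at the two ends of the path, in free energy (low modes after Grimme, 1 M) at ωB97M-V/def2-TZVP//B3LYP-D3(BJ)/def2-SVP in the gas phase.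

One question remains. How high is the barrier from the complex? Keeping the structures of the saddle point and of the minima on both sides as B3LYP-D3(BJ)/def2-SVP gave them, the barrier in free energy (low modes after Grimme, 1 M) above the complex of the two partners in the gas phase is 12.9 kcal/mol at B3LYP-D3(BJ)/def2-SVP, 12.5 kcal/mol at PBE0-D3(BJ)/def2-SVP, 13.5 kcal/mol at PBE0-D3(BJ)/def2-TZVP, 15.6 kcal/mol at ωB97X-D/def2-SVP and 15.2 kcal/mol at ωB97M-V/def2-TZVP. The blind forecast of 21.0 kcal/mol for the barrier in free energy (low modes after Grimme, 1 M) above the complex of the two partners at ωB97M-V/def2-TZVP//B3LYP-D3(BJ)/def2-SVP in the gas phase lies 5.8 kcal/mol over the calculated value.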